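`[H]/N=[C:1](/C)[NH:4][CH:3](CC)[NH2:8]`

C1-N8, N4-C1 and C3-N8 are the bonds to make and break in this reaction: `[H]/N=[C:1](/C)[NH:4][CH:3](CC)[NH2:8]>>[H]/N=[C:1](/C)[NH2:8].[H]/[N:4]=[CH:3]/CC`. In this step a carbon-nitrogen bond forms, two carbon-nitrogen bonds break and a carbon-nitrogen single bond becomes a double bond; the steps of its class, steps that start from one molecule, taken from a public data set and computed anew, all share this pattern of bonds between the same elements. Of a structure only the changing bonds, and which of them have an atom in common, decide on membership; 10 non-hydrogen atoms is the largest member's size. The starting material, `[H]/N=[C:1](/C)[NH:4][CH:3]([NH2:8])CC`, is one open chain of eight non-hydrogen atoms. C1 bears a methyl group, a double bond to an unlabelled nitrogen that carries one hydrogen, and a single bond to N4. N4 carries one hydrogen and bridges C1 and C3. C3 is a saturated carbon with one hydrogen and an ethyl group, and it also holds N8, an amino nitrogen with two hydrogens. In the drawing, N4 and C3 lie between N8 and C1. C1-N8 forms, N4-C1 and C3-N8 break, and C3-N4 rises to a double bond. At the saddle point C1, N4, C3 and N8 form a ring of four atoms. One molecule gives two. The amidine `[H]/N=[C:1](/C)[NH2:8]` is new in that C1 now bears N8 as its amino group. The imine `[H]/[N:4]=[CH:3]/CC` is new in that C3 now bears a double bond to N4, which carries one hydrogen. Electronic energies in the gas phase, barriers from the minimum at the reactant end of the path; both levels on geometries from B3LYP-D3(BJ)/def2-SVP. From B3LYP/def2-SVP to B3LYP-D3(BJ)/def2-SVP this step's barrier goes from 67.6 kcal/mol to 67.0 kcal/mol: by -0.6 kcal/mol. In its class, 162 steps computed alike, the same change comes to -0.7 kcal/mol in the median and to between -1.6 kcal/mol and +0.2 kcal/mol in eight of ten: this step lies inside that span. A median move of -0.7 kcal/mol is less than the scatter around it: the allowance counts for more than the median; the barrier at B3LYP-D3(BJ)/def2-SVP of a next step computed alike is estimated by its barrier at B3LYP/def2-SVP with the class's median added, give or take 0.9 kcal/mol: in the class itself that held for eight of ten or more of the steps. 0.6 kcal/mol is this step's miss with nothing added, 0.1 kcal/mol its miss with the median added (67.6 kcal/mol gives 66.9 kcal/mol, against 67.0 kcal/mol at B3LYP-D3(BJ)/def2-SVP); the second is within the allowance. The 162 steps counted include this step.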